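What the forecaster could see was the pair of drawn structures, the list of bonds that change, and the level and medium of the calculation; what stayed hidden was every energy, every length and every bond order. The reactant is `C=[C:4]=[N:6]/[C:3](C)=[CH:1]/N`, an open chain, and the product is `C=[C:4]1[N:6]=[C:3](C)[CH:1]1N`, a ring of four atoms made up of C1, C3, N6 and C4. C1 carries the amino group and C3 the methyl group. C4 keeps its methylene group outside the ring. As drawn, C1-C4 forms, C3-C1 drops to a single bond, C3-N6 rises to a double bond, and N6-C4 drops to a single bond.

The forecaster reasoned, mistakenly, that the amino group would make C1 the nucleophilic end of the chain; an enamine's amino group in fact makes the far carbon of the double bond, here C3, nucleophilic. It reasoned that C4 would be the electrophilic partner, so that, on its view of C1, the closure should be helped by an attraction of charge between the two carbons. The barrier was expected to be reduced by this supposed polarity, and the methyl group was thought to push a little in the same direction. Against this the forecaster thought that the small ring would be costly to make, and that the linear arrangement around C4 would have to bend considerably before the new bond could form. The forecaster concluded that the two influences would balance at an intermediate barrier. The new bond was expected to be still somewhat long for a carbon-carbon bond at the saddle point. The forecaster pictured a geometry that would look neither like the open chain nor like the finished ring.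

In the calculation the reacting atoms form a ring of four atoms at the transition state, and the path runs in one stage. The optimised saddle point has a C1-C4 distance of 2.08 Å at the transition state, against a C1-C4 distance of 1.55 Å at the product end of the path. On this length, the blind forecast of 2.10 Å for C1-C4 at the transition state was 0.02 Å too long, which counts as a hit.

The next question is how far the bonds have come at that geometry. A note on definitions belongs here: charges are IAO charges and bond orders are Wiberg bond orders in the IAO basis, at B3LYP-D3(BJ)/def2-SVP. The saddle point shows C1-C4 with a bond order of 0.45 at the transition state and C3-C1 with a bond order of 1.27. Around the nitrogen it shows C3-N6 with a bond order of 1.43 and N6-C4 with a bond order of 1.45. As a share of the whole change, C1-C4 has made 43% of its change in bond order. The blind forecast that the transition state would be central holds: the transition state is central.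

What remains is the height of the climb. The convention for the energies: barriers are counted from the minimum at the reactant end of the path; unless something else is named they are given in electronic energy, in the gas phase, at ωB97M-V/def2-TZVP//B3LYP-D3(BJ)/def2-SVP. Between the two ends of the path the calculation finds a reaction energy in electronic energy between the minima at the two ends of the path at ωB97M-V/def2-TZVP//B3LYP-D3(BJ)/def2-SVP in the gas phase that comes to -2.9 kcal/mol. Across the three functionals, the barrier in electronic energy above the minimum at the reactant end of the path in the gas phase, always with the saddle point and the minima on both sides as optimised at B3LYP-D3(BJ)/def2-SVP, comes to 31.1 kcal/mol at B3LYP-D3(BJ)/def2-SVP, 30.9 kcal/mol at M06-2X/def2-TZVP and 28.6 kcal/mol at ωB97M-V/def2-TZVP. For the barrier, the blind forecast of 24.0 kcal/mol for the barrier in electronic energy above the minimum at the reactant end of the path at ωB97M-V/def2-TZVP//B3LYP-D3(BJ)/def2-SVP in the gas phase was 4.6 kcal/mol too low.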